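Which of all these numbers is "the barrier" of this step?

Let us start from the bonds, in the step as drawn: `Fc1cccc([N:8]=[N+:3]=[N-:1])c1.CO/[CH:5]=[CH:9]/C>>CO[C@H:5]1[N:8](c2cccc(F)c2)[N:3]=[N:1][C@@H:9]1C`. Two bonds have to be made, N8-C5 and N1-C9. Nothing in the drawing breaks outright, yet N8-N3 drops to a single bond and C5-C9 drops to a single bond. The fluorophenyl ring stays on N8, the methoxy group on C5 and the methyl group on C9, and a ring of five atoms closes.

The step drawn here, read from left to right, is a 1,3-dipolar cycloaddition of an azide to an alkene.

How high is the saddle point between these two ends? How far does that height depend on the kind of energy, on the method and on the medium? We need one reference to begin from: unless something else is named, an energy here is an electronic energy at ωB97M-V/def2-TZVP on geometries from B3LYP-D3(BJ)/def2-SVP in the gas phase and a barrier is counted from the separated molecules. From that reference, the step faces a 19.0 kcal/mol barrier in electronic energy above the separated molecules at ωB97M-V/def2-TZVP//B3LYP-D3(BJ)/def2-SVP in the gas phase.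

Now let us walk through the kinds of energy, one at a time. Zero-point energy comes in to give a 19.7 kcal/mol barrier in electronic energy with zero-point energy above the separated molecules at ωB97M-V/def2-TZVP//B3LYP-D3(BJ)/def2-SVP in the gas phase. The enthalpy of activation is the heat content of the saddle point minus that of the separated molecules, with the thermal energy of their motions counted on both sides. For this step the calculation arrives at a 19.4 kcal/mol barrier in enthalpy above the separated molecules at ωB97M-V/def2-TZVP//B3LYP-D3(BJ)/def2-SVP in the gas phase. Free energy is the next kind, and here the saddle point stands at a 31.7 kcal/mol barrier in free energy (harmonic, 1 atm) above the separated molecules at ωB97M-V/def2-TZVP//B3LYP-D3(BJ)/def2-SVP in the gas phase. Seen from the method of the geometries, at B3LYP-D3(BJ)/def2-SVP in the gas phase, free energy (harmonic, 1 atm) in place of electronic energy raises the barrier, counted from the separated molecules, by 12.7 kcal/mol. With the low modes treated apart, the step carries a 33.0 kcal/mol barrier in free energy (low modes after Grimme, 1 atm) above the separated molecules at ωB97M-V/def2-TZVP//B3LYP-D3(BJ)/def2-SVP in the gas phase. A change of standard state is the final move in this series, and the harmonic treatment then gives a 29.9 kcal/mol barrier in free energy (harmonic, 1 M) above the separated molecules at ωB97M-V/def2-TZVP//B3LYP-D3(BJ)/def2-SVP in the gas phase. The low-mode treatment on that standard state gives a 31.2 kcal/mol barrier in free energy (low modes after Grimme, 1 M) above the separated molecules at ωB97M-V/def2-TZVP//B3LYP-D3(BJ)/def2-SVP in the gas phase.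

Next, keep the geometries and change the method. One set of structures, the saddle point and the minima on both sides as optimised at B3LYP-D3(BJ)/def2-SVP, gives a barrier in electronic energy above the separated molecules in the gas phase of 12.1 kcal/mol at B3LYP-D3(BJ)/def2-SVP, 18.0 kcal/mol at M06-2X/6-311+G(d,p), 12.3 kcal/mol at PBE0-D3(BJ)/def2-SVP and 19.0 kcal/mol at ωB97M-V/def2-TZVP. Two direct comparisons belong beside that series. With B3LYP-D3(BJ)/def2-SVP as the reference, M06-2X/6-311+G(d,p)//B3LYP-D3(BJ)/def2-SVP gives a barrier, counted from the separated molecules, that is 5.9 kcal/mol higher, in electronic energy in the gas phase. With B3LYP-D3(BJ)/def2-SVP as the reference, PBE0-D3(BJ)/def2-SVP//B3LYP-D3(BJ)/def2-SVP moves the barrier, counted from the separated molecules, by no more than 0.2 kcal/mol, in electronic energy in the gas phase: the two values count as about the same.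

The medium comes last, with two solvents and two continuum models for each. At B3LYP-D3(BJ)/def2-SVP, in electronic energy, a conductor-like polarizable continuum model of acetonitrile in place of the gas phase moves the barrier, counted from the separated molecules, by 0.6 kcal/mol: the two values count as about the same. The second model of that solvent gives a separate answer. At B3LYP-D3(BJ)/def2-SVP, in electronic energy, the SMD (solvation model based on density) continuum model of acetonitrile in place of the gas phase lowers the barrier, counted from the separated molecules, by 1.2 kcal/mol. Now the other solvent. At B3LYP-D3(BJ)/def2-SVP, in electronic energy, a conductor-like polarizable continuum model of toluene in place of the gas phase moves the barrier, counted from the separated molecules, by 0.3 kcal/mol: the two values count as about the same. Its second model completes the set. At B3LYP-D3(BJ)/def2-SVP, in electronic energy, the SMD (solvation model based on density) continuum model of toluene in place of the gas phase lowers the barrier, counted from the separated molecules, by 1.3 kcal/mol.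

And where does the step lead? The path ends with a -23.0 kcal/mol reaction energy in electronic energy between the minima at the two ends of the path at B3LYP-D3(BJ)/def2-SVP in the gas phase. The step has a -28.9 kcal/mol reaction energy in electronic energy between the minima at the two ends of the path at ωB97M-V/def2-TZVP//B3LYP-D3(BJ)/def2-SVP in the gas phase.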